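`C[C@@:5]12[N:9]=[N:7][C@@H:10](C(C3CC3)=[CH:4]1)[N:6]=[N:8]2`

Start with what sits on the cage. C5 carries a methyl group, C10 carries a hydrogen, and the alkene carbon next to C10 carries a cyclopropyl group. C4, the other alkene carbon, carries a hydrogen and is bonded to C5. N8 is bonded to C5 and N6 to C10, with a double bond between N6 and N8. N9 is bonded to C5 and N7 to C10, with a second nitrogen-nitrogen double bond between them.

The reaction as drawn is `C[C@@:5]12[N:9]=[N:7][C@@H:10](C(C3CC3)=[CH:4]1)[N:6]=[N:8]2>>C[c:5]1[n:9][n:7][cH:10]c(C2CC2)[cH:4]1.[N:6]#[N:8]`. Two bonds break, C5-N8 and N6-C10, leaving N6 and N8 as `N#N` and the rest as `Cc1cc(C2CC2)cnn1`.

As drawn, from left to right, this step is a retro-Diels-Alder loss of dinitrogen from the bicyclic adduct of an azine and an alkyne.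

The forecaster reasoned that dinitrogen and a pyridazine ring would emerge in one stroke, so the driving force should be enormous. That should put the transition state early. The forecaster reasoned that a breaking bond at the more substituted C5 would leave a better stabilized centre, so C5-N8 should stretch ahead of N6-C10. The forecaster thought that a partly opened structure would have no resting point, so the two cleavages should share a single transition state and the path should run in one stage. Loss of dinitrogen should be easy here, and the forecaster argued that forming the pyridazine ring would lower the barrier further.

Now the calculation. Unless the sentence names something else, read every energy as electronic energy at B3LYP-D3(BJ)/def2-SVP in the gas phase and every barrier as measured from the minimum at the reactant end of the path. Bond orders are Wiberg bond orders in the IAO basis.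

Where does the transition state lie? The transition state comes at 14% of the stretch of the path in which the bonds change. The atoms to watch there are C5, N8, N6 and C10. At 14% of the stretch of the path in which the bonds change, the electronic energy at B3LYP-D3(BJ)/def2-SVP in the gas phase is 1.2 kcal/mol above the minimum at the reactant end of the path, with C5-N8 at 1.70 Å (bond order 0.69), N6-C10 at 1.67 Å (0.73).

How high is the climb? The calculation gives a barrier of 2.1 kcal/mol above the minimum at the reactant end of the path, in electronic energy at ωB97M-V/def2-TZVP//B3LYP-D3(BJ)/def2-SVP in the gas phase. Next to it stands a barrier of 1.2 kcal/mol above the minimum at the reactant end of the path, in electronic energy at B3LYP-D3(BJ)/def2-SVP in the gas phase. The blind forecast of 18.0 kcal/mol for the barrier in electronic energy above the minimum at the reactant end of the path at B3LYP-D3(BJ)/def2-SVP in the gas phase was 16.8 kcal/mol too high.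

Now the position of the saddle point. The blind forecast that the transition state would be early holds: at the transition state the two breaking bonds stand, on average, at 22% of their change in bond order; under 40% counts as early and over 60% as late, so it is early; the per cent of the stretch measures something else, the place on the way.

Do the two bonds change together or one after the other? The blind forecast that C5-N8 would change before N6-C10 along the path does not hold: along the path C5-N8 and N6-C10 change together. At the transition state, C5-N8 and N6-C10 are about equally far along. C5-N8 is half changed at 32% of the stretch of the path in which the bonds change, and N6-C10 is half changed at 34% of that stretch.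

The blind forecast that the path would run in one stage holds: the path runs in one stage.

Further down the path, check C5 and C10 again. At 73% of the stretch of the path in which the bonds change, the electronic energy at B3LYP-D3(BJ)/def2-SVP in the gas phase is 31.1 kcal/mol below the minimum at the reactant end of the path, with C5-N8 at 2.23 Å (bond order 0.11), N6-C10 at 2.22 Å (0.12). From the point at 73% of that stretch the energy has 31.4 kcal/mol yet to fall to the minimum at the product end of the path. The step as drawn comes with a reaction energy that comes to -62.5 kcal/mol between the minima at the two ends of the path, in electronic energy at B3LYP-D3(BJ)/def2-SVP in the gas phase.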